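`Br[c:9]1[cH:7][cH:2]o[cH:3]1.C[N:4]=[O:8]`

Which bonds change when these two molecules join, and how do I read the figures for this step?

Take the ring of six reacting atoms, C2, C7, C9, C3, O8 and N4, in the reaction as drawn: `Br[c:9]1[cH:7][cH:2]o[cH:3]1.C[N:4]=[O:8]>>C[N:4]1[C@@H:2]2O[C@@H:3]([C:9](Br)=[CH:7]2)[O:8]1`. As drawn, from left to right, this step is a hetero-Diels-Alder reaction of a diene with a heterodienophile.

The diene is the furan `Br[c:9]1[cH:7][cH:2]o[cH:3]1`, with double bonds drawn at C2-C7 and C9-C3 and a bromine atom on C9. The heterodienophile is `C[N:4]=[O:8]`, a nitroso compound with a methyl group on N4 and a double bond N4-O8. The two join into the single bicyclic molecule `C[N:4]1[O:8][C@H:3]2O[C@@H:2]1[CH:7]=[C:9]2Br`. Two new bonds stand on the product side: C2-N4 forms at one end of the diene, and C3-O8 forms at the other end, the one bonded to the bromine-bearing C9. C2-C7 and C9-C3 each drop to a single bond, and N4-O8 drops to a single bond. C7-C9 rises to a double bond, with the bromine at its C9 end.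

Everything here is at B3LYP-D3(BJ)/def2-SVP in the gas phase, the geometries and harmonic frequencies too; the class is one in which two molecules become one; the two reaction energies told here are taken between the separate, relaxed molecules of the two sides, as the product side's energy less the reactant side's. A correction of +4.1 kcal/mol leads from this step's reaction energy of -5.3 kcal/mol in electronic energy to -1.2 kcal/mol with zero-point energy. The correction is a change in zero-point energy, the energy that every vibration keeps even at absolute zero: two molecules end as one, so free motion has turned into further vibrations, and the product side holds more zero-point energy. Taking every class together, over 22,029 computed steps in which two molecules become one, none larger than 28 non-hydrogen atoms, +4.5 kcal/mol is the median correction, and from +3.4 kcal/mol to +5.6 kcal/mol lie four in five; for a step whose class is not counted, that gives: electronic reaction energy plus 4.5 kcal/mol, margin 1.1 kcal/mol. That margin comes from the classes counted, most of them cycloadditions, and holds less often outside them. The 648 steps counted for this class have their median correction at +5.0 kcal/mol, and four in five of the corrections lie between +3.4 kcal/mol and +5.7 kcal/mol; this step lies inside that range. On a further step of the class the estimate of the reaction energy with zero-point energy is its electronic reaction energy plus 5.0 kcal/mol, give or take 1.6 kcal/mol (how far that range reaches from its median); the two margins come from how far the corrections scatter; the error of the level itself is in neither. On this step, by the count of molecules alone, -5.3 kcal/mol plus 4.5 kcal/mol gives -0.8 kcal/mol, 0.4 kcal/mol from the computed -1.2 kcal/mol: inside the count's margin of 1.1 kcal/mol. By the class's median, -5.3 kcal/mol plus 5.0 kcal/mol, the estimate for this step is -0.3 kcal/mol: a gap of 0.9 kcal/mol to the computed -1.2 kcal/mol, inside the class's margin of 1.6 kcal/mol; of the two the rule by the count of molecules lands nearer.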